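`Fc1cccc([C:5]#[N+:6][O-:4])c1.C[C:8]1=[CH:7]C1`

The ring to keep in view has five atoms: C5, N6, O4, C8 and C7, closing back on C5. Three of them come from one molecule and two from the other. The three belong to `Fc1cccc([C:5]#[N+:6][O-:4])c1`, a nitrile oxide: C5 is triple-bonded to N6, N6 carries the formal positive charge, and O4, bonded to N6, carries the formal negative charge. C5 also holds the aromatic ring, a phenyl group with fluorine meta to the point of attachment.

The other molecule is a cyclopropene, a three-membered carbon ring with one double bond in it. With its labels it is `C[C:8]1=[CH:7]C1`. The double bond joins C7 and C8. C8 carries the methyl group, C7 carries one hydrogen, and the third ring carbon is a methylene that is bonded to each of them.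

Now the reaction, `Fc1cccc([C:5]#[N+:6][O-:4])c1.C[C:8]1=[CH:7]C1>>C[C@@:8]12C[C@@H:7]1[C:5](c1cccc(F)c1)=[N:6][O:4]2`. C5-C7 forms, joining the carbon that bears the aryl group to the alkene carbon that bears the hydrogen. O4-C8 forms, joining the oxygen to the alkene carbon that bears the methyl group. In the same step C5-N6 drops to a double bond and C7-C8 drops to a single bond.

The product is `C[C@@:8]12C[C@@H:7]1[C:5](c1cccc(F)c1)=[N:6][O:4]2`. The three-membered carbon ring of the cyclopropene is still there, and the new five-membered ring is fused to it. The two rings share the carbons C7 and C8, both drawn as defined stereocentres. The fluorophenyl group stays on C5, which is now double-bonded to N6. The methyl group stays on C8, which now also holds O4 and has no hydrogen. The hydrogen stays on C7, and the methylene still bridges C7 and C8.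

For this reaction's class there is a card, counted over 54 reactions that we computed ourselves; as drawn, each is a 1,3-dipolar cycloaddition of a nitrile oxide to an alkene, and each has a path that joins its two ends; all of them pair a nitrile oxide with a cyclopropene. A barrier counts from the separated molecules; all energies are electronic, at ωB97M-V/def2-TZVP//B3LYP-D3(BJ)/def2-SVP in the gas phase. The card's barriers have a median of 9.7 kcal/mol; eight of ten lie between 8.6 kcal/mol and 12.7 kcal/mol. Tried on its own members, each left out in turn, the median of the others misses the calculated barrier by 1.4 kcal/mol on the mean; 70% of these estimates lie within two kcal/mol. For this reaction the estimate, the median of the other members, is 9.7 kcal/mol. The barrier from the calculation itself is 9.6 kcal/mol. That lies inside the span of the card's middle eight tenths. The estimate is 0.1 kcal/mol too high; this miss is smaller than the card's mean error, 1.4 kcal/mol. At the saddle point, for C5-C7 the card's middle eight tenths run from 2.26 Å to 2.31 Å, the card's estimate is 2.28 Å, the calculated length 2.28 Å; for O4-C8 the card's middle eight tenths run from 2.35 Å to 2.52 Å, the card's estimate is 2.43 Å, the calculated length 2.47 Å. As judged by how far its bonds have changed, the saddle point is early.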